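`[CH:7]#[N+:2][O-:3].C1C[C:5](=[O:1])C1`

What changes in this ring closure when the hydrogen on C7 is swapped for a methyl group?

Two bonds have to be made in `[CH:7]#[N+:2][O-:3].C1C[C:5](=[O:1])C1>>C1C[C:5]2(C1)[O:3][N:2]=[CH:7][O:1]2`: C7-O1 and O3-C5. None of the drawn bonds breaks outright. In the same step, the triple bond C7-N2 drops to a double bond and O1-C5 drops to a single bond. C7, N2, O3, C5 and O1 end up in a five-membered ring, and C5 stays in the four-membered ring of the ketone as well, so C5 becomes a spiro centre.

That is the hydrogen member, where `[CH:7]#[N+:2][O-:3]` meets `O=C1CCC1`. The methyl member brings `C[C:7]#[N+:2][O-:3]` to the same ketone. The methyl group sits directly on C7, an atom that takes on a new bond in this reaction, and everything else stays identical.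

What does that group do to the barrier? Does it alter how the two new bonds develop? And where does each reaction end?

Take the barrier now. For all the energies here, energies are given in electronic energy at ωB97M-V/def2-TZVP//B3LYP-D3(BJ)/def2-SVP in the gas phase, unless something else is named, and a barrier is counted from the separated molecules. In the calculation, from the hydrogen member to the methyl member the barrier in electronic energy above the separated molecules at ωB97M-V/def2-TZVP//B3LYP-D3(BJ)/def2-SVP in the gas phase goes down by 4.3 kcal/mol, from 16.4 kcal/mol to 12.1 kcal/mol.

Now look at the two transition states, each a ring of five reacting atoms. For the bonds, bond orders are Wiberg bond orders in the IAO basis, at B3LYP-D3(BJ)/def2-SVP. As for the position of the saddle point along the path, the transition state is early in both members.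

The methyl group stands on C7. The next bond to ask about is C7-O1, with O3-C5 as the other new bond. How far has each one come? Setting the two against each other, at the transition state of the hydrogen member, C7-O1 and O3-C5 are about equally far along. Turning to the other partner, O3-C5 and C7-O1 are about equally far along at the transition state of the methyl member. Side by side, the two members are about the same in the mean share of their change in bond order that the two forming bonds have made, the share of its change in bond order that C7-O1 has made, the share of its change in bond order that O3-C5 has made and the synchronicity, all at the transition state.

Where does the step end? The reaction energy in electronic energy between the separate, relaxed molecules of the two sides at ωB97M-V/def2-TZVP//B3LYP-D3(BJ)/def2-SVP in the gas phase for the methyl member, -39.4 kcal/mol, is lower than that for the hydrogen member, -37.4 kcal/mol.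

One last comparison comes from the method used for the geometries: the barrier in electronic energy above the separated molecules at B3LYP-D3(BJ)/def2-SVP in the gas phase for the hydrogen member, 14.4 kcal/mol, is higher than that for the methyl member, 10.7 kcal/mol.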